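Which bonds have to be made and broken in `C1C[N+:9]([O-:3])=[CH:7]C1.C[N:2]=[CH2:8]>>C[N:2]1[O:3][N:9]2CCC[C@H:7]2[CH2:8]1`: C7-C8, O3-N2, C7-N9, C8-N2? As drawn, from left to right, this step is a 1,3-dipolar cycloaddition of a nitrone to an imine. This way round is one of two ways in which these two partners could add; calculation alone does not settle which way such partners take in an experiment. Two bonds form, C7-C8 and O3-N2. C7-N9 drops to a single bond, and C8-N2 drops to a single bond. What are the partners? The nitrone is a five-membered ring of N9, C7 and three methylene groups; N9 carries the positive formal charge, O3 the negative one, and C7 bears one hydrogen. In the imine, C8 is a methylene end and N2 bears a methyl group. And the product? You get a new five-membered ring of N2, O3, N9, C7 and C8, fused to the old ring along C7-N9. The formal charges are gone, O3 is bonded to both N9 and N2, and C7 is now a stereocentre. Gas phase, electronic energies, barriers from the separated molecules; the geometries come from B3LYP-D3(BJ)/def2-SVP. -1.6 kcal/mol: by so much this step's barrier moves from M06-2X/def2-TZVP, 23.2 kcal/mol, to ωB97M-V/def2-TZVP, 21.6 kcal/mol. For that change the class's median is -0.7 kcal/mol over 65 steps computed alike; eight of ten lie between -1.1 kcal/mol and -0.3 kcal/mol; this step lies under the lower end of that span. In eight of ten or more of these steps the class's median, added to the barrier at M06-2X/def2-TZVP, gave the barrier at ωB97M-V/def2-TZVP to within 0.4 kcal/mol: on a next step of the class computed alike allow for that much. With no median added, this step's two barriers, 23.2 kcal/mol and 21.6 kcal/mol, are 1.6 kcal/mol apart; adding the median gives 22.5 kcal/mol and leaves 0.9 kcal/mol: outside the allowance. None of the 65 steps counted is this step.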